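The forecaster's first look went to the ring of the ether, in the step drawn as `Fc1ccc(-[c:9]2[cH:4][cH:11][c:1]([O:5][CH2:7][CH:8]=[CH2:12])[cH:2][cH:10]2)cc1>>Fc1ccc([C:9]2=[CH:4][C@@H:11]([CH2:12][CH:8]=[CH2:7])[C:1](=[O:5])[CH:2]=[CH:10]2)cc1`. As drawn, from left to right, this step is a Claisen-type [3,3]-sigmatropic rearrangement of an allyl vinyl or allyl aryl ether, sulfide or amine.

The structures fix the cast. The ring of the ether has six carbons, C1, C2, C10, C9, C4 and C11. O5 sits on C1, and from O5 the allyl chain runs through C7 and C8 to the terminal carbon C12. C11 is joined to C1, and the fluorophenyl group stands on C9, across the ring from C1. On the right of the arrow C1 carries a carbonyl oxygen, C11 bears a hydrogen and the allyl chain, and that chain now ends in C7. The new bond C11-C12 forms and O5-C7 breaks. C1-O5 and C7-C8 each rise to a double bond, and C8-C12 drops to a single bond. Within the ring, C4-C9 and C10-C2 rise to double bonds, while C11-C1 and C11-C4 drop to single bonds.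

The forecaster reasoned that the ring would have to change substantially toward its product form before the product geometry was reached. It expected the product to be less stable than the reactant. It concluded that the transition state should be central. The forecaster reasoned that the fluorophenyl group would stand too remote from the bond-forming site to perturb the barrier more than slightly. The barrier should then be that of an unadorned allyl aryl ether. The forecaster pictured O5-C7 as considerably stretched at the transition state and C11-C12 as long.

The calculation locates a saddle point with a single imaginary frequency of 367i cm-1. The six atoms of its ring, C1, O5, C7, C8, C12 and C11, lie as a chair.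

For the new bond, the path closes with C11-C12 at 1.57 Å at the product end of the path, against C11-C12 at 2.21 Å at the transition state. The forecast of 2.22 Å for C11-C12 was 0.01 Å too long, which counts as a hit. The breaking bond starts with O5-C7 at 1.42 Å at the reactant end of the path and stretches to O5-C7 at 2.15 Å at the transition state. The forecast of 1.95 Å for O5-C7 was 0.20 Å too short.

The next question is how high the step climbs. Unless something else is named, an energy here is an electronic energy at ωB97M-V/def2-TZVP on geometries from B3LYP-D3(BJ)/def2-SVP in the gas phase, and a barrier is counted from the minimum at the reactant end of the path. The step carries a reaction energy of 10.9 kcal/mol in electronic energy between the minima at the two ends of the path at ωB97M-V/def2-TZVP//B3LYP-D3(BJ)/def2-SVP in the gas phase. The climb to the saddle point comes out as a barrier of 39.9 kcal/mol in electronic energy above the minimum at the reactant end of the path at ωB97M-V/def2-TZVP//B3LYP-D3(BJ)/def2-SVP in the gas phase. The blind forecast of 33.0 kcal/mol for the barrier in electronic energy above the minimum at the reactant end of the path at ωB97M-V/def2-TZVP//B3LYP-D3(BJ)/def2-SVP in the gas phase was 6.9 kcal/mol too low.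

How far has each bond come at the saddle point? Charges are IAO charges and bond orders are Wiberg bond orders in the IAO basis, at B3LYP-D3(BJ)/def2-SVP. The two bonds drawn as forming and breaking carry a C11-C12 bond order of 0.36 at the transition state and an O5-C7 bond order of 0.28. The oxygen end and the allyl chain show a C1-O5 bond order of 1.46, a C7-C8 bond order of 1.52 and a C8-C12 bond order of 1.42. Among the ring carbons stand a C11-C4 bond order of 1.28, a C4-C9 bond order of 1.51 and a C10-C2 bond order of 1.62. The oxygen starts with a charge of -0.33 e on O5 at the reactant end of the path and comes to a charge of -0.45 e on O5 at the transition state. The carbon leaving it starts with a charge of -0.04 e on C7 at the reactant end of the path and comes to a charge of -0.15 e on C7 at the transition state.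

C11-C12 stands at 39% of its change in bond order, while O5-C7 stands at 71% of its change in bond order. At the transition state, O5-C7 is further along than C11-C12. Across the saddle, C11-C12 makes up 51% of the stretching of the two forming and breaking bonds in the imaginary mode, and O5-C7 makes up 49% of the stretching of the two forming and breaking bonds in the imaginary mode. Along the path the bonds change in one stage. For the position of the saddle point on the path, on average the two forming and breaking bonds stand at 55% of their change in bond order at the transition state, and the blind forecast that the transition state would be central holds: the saddle point is central.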